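How do the atoms of this nitrile oxide and this imine end up joined, and what do the numbers for the step tell me?

Start with the two sides as drawn: `Br[C:7]#[N+:2][O-:1].C[C:9](C)=[N:5]CC#N>>C[C:9]1(C)[O:1][N:2]=[C:7](Br)[N:5]1CC#N`. As drawn, from left to right, this step is a 1,3-dipolar cycloaddition of a nitrile oxide to an imine.

The nitrile oxide is a chain of four atoms: bromine on C7, C7 triply bonded to N2, and N2 bonded to O1. N2 carries a formal positive charge and O1 a formal negative one. The imine has two methyl groups on C9, a double bond from C9 to N5, and on N5 a methylene group that bears a cyano group.

The product on the right is a single molecule with a five-membered ring, made up of O1, N2, C7, N5 and C9. Two bonds are new on this side: C7-N5 forms, joining the nitrile carbon to the imine nitrogen, and O1-C9 forms, joining the oxide oxygen to the imine carbon. No bond breaks outright. C7 has a triple bond to N2 on the left and a double bond to N2 on the right, and N5-C9 drops to a single bond. The product carries no formal charges.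

By reaction energy is meant the difference between the separate, relaxed molecules of the two sides; the comparison is of electronic energies in the gas phase; one set of geometries, optimised at B3LYP-D3(BJ)/def2-SVP, serves both levels. For this step the calculation gives a reaction energy of -48.4 kcal/mol at M06-2X/def2-TZVP and of -51.7 kcal/mol at ωB97M-V/def2-TZVP; that is a shift of -3.3 kcal/mol. In this class, with 74 steps counted, the median shift is -2.8 kcal/mol, with eight of ten between -3.5 kcal/mol and -1.8 kcal/mol; this step, one of those counted, lies inside that span. On a further step of the class, the class's rule gives that step's reaction energy at ωB97M-V/def2-TZVP as the one at M06-2X/def2-TZVP less 2.8 kcal/mol, with a margin of 1.0 kcal/mol (how far that span reaches from its median); such a margin covers the move from one level to the other and says nothing of the error left at the second. Worked on this step, -48.4 kcal/mol less 2.8 kcal/mol makes -51.2 kcal/mol, where ωB97M-V/def2-TZVP gives -51.7 kcal/mol, 0.5 kcal/mol away, inside the margin.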